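How high is the barrier of this step, in which a ring gives off hydrogen, and what margin do I keep on a further step of its sort?

Start with what sits at the reacting atoms in `C[C@@H]1O[C@H](C)[O:1][CH2:3]1>>C[C@@H]1O[C@H](C)[O+:1]=[C-:3]1.[H][H]`: C3 is a ring methylene carbon bearing H3a and H3b, and O1 is the ring oxygen bonded to it.

The bonds that change in this step: a hydrogen-hydrogen bond forms, two carbon-hydrogen bonds break and a carbon-oxygen single bond becomes a double bond; the members of its class, steps that start from one molecule, drawn from two public data sets and recomputed here, share this pattern.

Membership goes by the changing bonds and by which of them share an atom, not by what else the molecule bears; the largest member has 8 non-hydrogen atoms.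

The reactant is a saturated five-membered ring of three carbons and two oxygens. The other ring neighbour of C3 is a carbon bearing a methyl group and a hydrogen. The other ring neighbour of O1 is the carbon between the two oxygens, and it bears a hydrogen and the other methyl group.

Both departing hydrogens sit on the one carbon. The bonds C3-H3a and C3-H3b break, the bond H3a-H3b forms, and a molecule of hydrogen leaves as a separate product. C3-O1 rises to a double bond. In the ring product, C3 bears no hydrogen and is bonded only to O1 and its ring carbon neighbour; it carries a formal negative charge, and O1 carries a formal positive charge. At the saddle point, C3, H3a and H3b form a three-membered ring, and O1 lies outside it.

In this class one molecule passes through the saddle point; its barriers here are measured from the minimum at the reactant end of the path, at B3LYP-D3(BJ)/def2-SVP, on that level's own geometries and harmonic frequencies, the gas ideal at 1 atm, 298.15 K. Three terms lead from the electronic barrier to the free energy of activation: zero-point energy, thermal enthalpy, and minus the temperature times the entropy, each as a change. This step has an electronic barrier of 83.8 kcal/mol; in free energy it stands at 77.5 kcal/mol: a correction of -6.3 kcal/mol. Four in five of 64 counted steps of the class show a correction from -7.2 kcal/mol to -6.1 kcal/mol, median -6.5 kcal/mol; this step's correction lies inside that range. Taking 6.5 kcal/mol off the electronic barrier of each of these steps gave the one in free energy to within 0.7 kcal/mol in at least four cases in five: the margin to keep. For this step the median correction gives 77.3 kcal/mol, the computed barrier 77.5 kcal/mol: a gap of 0.2 kcal/mol, inside the margin.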